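Student: In `[H]/N=C(\O)CC(C)=O`, how does the acetyl group get from carbon to nitrogen, and how high is the climb?

Start with what is drawn. The reactant, with labels `[H]/[N:9]=[C:8](\O)[CH2:2][C:4](C)=O`, has a methylene carbon C2 between two functional carbons. One neighbour is C4, a ketone carbon that also carries a methyl group and its carbonyl oxygen. The other neighbour is C8, which carries a hydroxyl group and is doubly bonded to N9, a nitrogen bearing one hydrogen. In the product `C[C:4](=O)[NH:9][C:8](O)=[CH2:2]` the acetyl carbon sits on nitrogen. So N9-C4 forms and C4-C2 breaks. C8-C2 rises to a double bond, and N9-C8 drops to a single bond. The four reacting atoms N9, C4, C2 and C8 make up a ring of four atoms at the transition state.

What would one expect from the structures alone? A forecaster reasoned that the lone pair on nitrogen should attack the ketone carbon readily, with the carbonyl oxygen expected to take up electron density. It reasoned that the departure of a carbon leaving group would be the difficult part. Because approach should be easier than cleavage, the forecaster expected the new bond to nitrogen to change ahead of the carbon-carbon bond. The forecaster pictured a path that would run as two stages through one transition state, addition and then fragmentation. The forecaster judged that the transition state should be central, since both bonds would be partial there. It reasoned that the small cyclic arrangement and the partly cleaved carbon-carbon bond should make the barrier large, and that the good nucleophile and the stabilised leaving carbon should temper it.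

Now walk along the computed path. Two conventions come in here: what follows is electronic energy at B3LYP-D3(BJ)/def2-SVP in the gas phase wherever nothing else is named, with each barrier counted from the minimum at the reactant end of the path. Also, the bond orders are of Wiberg's kind, in the IAO basis.

Look at the two bonds on C4 on the way up: at 25% of the stretch of the path in which the bonds change the electronic energy at B3LYP-D3(BJ)/def2-SVP in the gas phase is 34.5 kcal/mol above the minimum at the reactant end of the path, with N9-C4 at 1.88 Å (bond order 0.33), C4-C2 at 1.74 Å (0.79). Next ask where the top lies. In the calculation the transition state comes at 43% of the stretch of the path in which the bonds change. The top of the path stands as a 46.0 kcal/mol barrier in electronic energy above the minimum at the reactant end of the path at B3LYP-D3(BJ)/def2-SVP in the gas phase. A single-point energy on the same geometries gives a 48.3 kcal/mol barrier in electronic energy above the minimum at the reactant end of the path at ωB97M-V/def2-TZVP//B3LYP-D3(BJ)/def2-SVP in the gas phase. On the height, the blind forecast of 38.0 kcal/mol for the barrier in electronic energy above the minimum at the reactant end of the path at B3LYP-D3(BJ)/def2-SVP in the gas phase was 8.0 kcal/mol too low.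

As to the place of the saddle point, the blind forecast that the transition state would be central holds: judged by how far the bond changes have come, the transition state is central.

How do the two bonds on C4 share the stretch? The midpoints are these: N9-C4 reaches half of its change at 39% of the stretch of the path in which the bonds change, and C4-C2 reaches half of its change at 44% of that stretch. Regarding the sequence: the blind forecast that N9-C4 would change before C4-C2 along the path stays open: the calculation does not settle it. The forecast that the path would run in two stages does not hold: along the path the bonds change in one stage.

Finally, look at the same two bonds at the product end, where the acetyl carbon sits on nitrogen: at 99% of the stretch of the path in which the bonds change the electronic energy at B3LYP-D3(BJ)/def2-SVP in the gas phase is 8.0 kcal/mol above the minimum at the reactant end of the path, with N9-C4 at 1.43 Å (bond order 1.02), C4-C2 at 2.68 Å (0.02).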